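Let us begin with what our forecaster had on the desk: the structures, the bonds that change, the level of theory, the medium and the question asked. And what was missing? Every number of the calculation. For the next few minutes you sit in that same seat, so reason along with me.

On the board you have the reaction as drawn: `c1cncc([S@@:9]([S:7][CH3:5])=[O:6])c1>>[CH2:5]=[S:7].c1cncc([S:9][OH:6])c1`.

As drawn, from left to right, this step is a syn elimination of a thiosulfinate over five centres, giving a thiocarbonyl compound and a sulfenic acid.

Read the left side with me. S9 carries the pyridine ring, the oxygen O6 and the sulfur S7. S7 carries the methyl carbon C5, and C5 holds H5. What has to change? H5-C5 breaks, H5-O6 forms, S7-S9 breaks, O6-S9 drops to a single bond, and C5-S7 rises to a double bond. H5 has to travel from C5 to O6.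

What would somebody expect from this drawing alone? The forecaster reasoned that the bond to H5 was a plain methyl bond. The forecaster argued that nothing next to C5 would help that carbon, and it concluded that the hydrogen transfer would cost its full price. The forecaster thought S7-S9 weak and polarisable, and it reasoned that this would make the process feasible at all. The forecaster judged both products to be high-energy species, and it expected the step to be endothermic. From these points the forecaster inferred a figure for the barrier. S7-S9 should be stretched at the transition state, while H5 should sit between C5 and O6 with H5-O6 still somewhat long. The forecaster judged that the endothermicity and the degree of bond breaking would make the transition state central.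

Now open the calculation. What marks the saddle point? It has a single imaginary frequency of 1246i cm-1. And which atoms move in that mode? Of the stretching of the three forming and breaking bonds in the imaginary mode, H5-O6 makes up 48%. Of the stretching of the three forming and breaking bonds in the imaginary mode, H5-C5 makes up 52%. Of the stretching of the three forming and breaking bonds in the imaginary mode, S7-S9 makes up 0%.

Take the carbon end of the transfer. The reactant has H5-C5 at 1.10 Å at the reactant end of the path, and the saddle point has H5-C5 at 1.41 Å at the transition state. What about the oxygen end? The path finishes with H5-O6 at 0.99 Å at the product end of the path, and the optimised transition state has H5-O6 at 1.20 Å at the transition state. The forecast of 1.30 Å for H5-O6 turned out 0.10 Å too long, which counts as a hit. Along the path H5-C5 and H5-O6 change together.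

Next, the sulfur-sulfur bond. The calculation starts it with S7-S9 at 2.21 Å at the reactant end of the path and takes it to S7-S9 at 2.60 Å at the transition state. On this distance, the forecast of 2.55 Å for S7-S9 turned out 0.05 Å too short, which counts as a hit.

Lengths tell you where the atoms are, so now turn to the electrons. Here the bond orders are of Wiberg's kind, in the IAO basis and the charges are IAO charges, at B3LYP-D3(BJ)/def2-SVP. Look at the sulfinyl group. The calculation has -0.81 e on O6 at the reactant end of the path, then -0.64 e on O6 at the transition state. Its partner in that group carries 0.98 e on S9 at the reactant end of the path, then 0.70 e on S9 at the transition state. The travelling atom has 0.16 e on H5 at the reactant end of the path, then 0.25 e on H5 at the transition state.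

How do the bonds stand at the saddle point? You find a bond order of 0.48 for H5-O6, a bond order of 0.41 for H5-C5 and a bond order of 0.39 for S7-S9. Beside them stands a bond order of 1.42 for C5-S7. The bond order of H5-C5 at the transition state, 0.41, and that of S7-S9, 0.39, are about the same.

How far has each bond come from its start? H5-O6 has made 58% of its change in bond order at the transition state. H5-C5 has made 59% of its change in bond order. S7-S9 has made 56% of its change in bond order. At the transition state, H5-O6, H5-C5 and S7-S9 are about equally far along, and the three forming and breaking bonds have made 58% of their change in bond order on average at the transition state. Now the place of the saddle point on the path: the blind forecast that the transition state would be central holds: the transition state is central. The path has a single stage.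

One question remains for you: how high is the climb? Unless the sentence names something else, read every energy as electronic energy at ωB97X-D/def2-TZVP on geometries from B3LYP-D3(BJ)/def2-SVP in the gas phase and every barrier as measured from the reactant at its lowest located minimum. Between the two sides of the reaction, the calculation gives a 26.2 kcal/mol reaction energy in electronic energy between the separate, relaxed molecules of the two sides at ωB97X-D/def2-TZVP//B3LYP-D3(BJ)/def2-SVP in the gas phase. For the climb to the saddle point, it gives a 30.1 kcal/mol barrier in electronic energy above the reactant at its lowest located minimum at ωB97X-D/def2-TZVP//B3LYP-D3(BJ)/def2-SVP in the gas phase. The blind forecast of 37.0 kcal/mol for the barrier in electronic energy above the reactant at its lowest located minimum at ωB97X-D/def2-TZVP//B3LYP-D3(BJ)/def2-SVP in the gas phase turned out 6.9 kcal/mol too high.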